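Notes to self, starting at the reactant end with nothing changed yet. Two molecules lie side by side: `C[N+:7](=[CH2:5])[N-:6]C(=O)C(F)(F)F` and `[CH:2]#[CH:8]`. In the one with the two nitrogens the methylene carbon C5 is doubly bonded to N7, which carries a formal positive charge and a methyl group. N7 is singly bonded to N6, which carries the formal negative charge and the trifluoroacetyl group. So the reacting chain is C5, N7, N6, three atoms with the charges on the two nitrogens. The other molecule is plain acetylene, C2 triply bonded to C8, one hydrogen on each carbon.

The product is `C[N:7]1[CH2:5][CH:2]=[CH:8][N:6]1C(=O)C(F)(F)F`. Reading the drawing: a five-membered ring made of N7, C5, C2, C8 and N6. Two bonds are new. C5-C2 forms, a carbon-carbon link from the methylene end. N6-C8 forms, a nitrogen-carbon link from the acylated nitrogen. Inside the nitrogen-bearing partner C5-N7 drops to a single bond, and the formal charges on both nitrogens are gone. In the acetylene part the carbon-carbon bond is drawn triple on the reactant side and double on the product side, which is the ring alkene.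

Questions to carry along the path. Where does the transition state lie? How high is it? Do the two new bonds close at one pace, or does one of them run in front of the other? How far along are the two ring closures once the top is passed?

Conventions, so I do not mix things up when I reread this: the charges are IAO charges and the bond orders are of Wiberg's kind, in the IAO basis. For the energies, barriers are counted from the complex of the two partners; unless something else is named they are given in electronic energy, in the gas phase, at B3LYP-D3(BJ)/def2-SVP.

Now walk forward to the top of the climb and look at the two gaps, methylene carbon to alkyne carbon and acyl nitrogen to alkyne carbon. In the calculation, 27% into the stretch of the path in which the bonds change, the electronic energy at B3LYP-D3(BJ)/def2-SVP in the gas phase stands at 12.2 kcal/mol above the complex of the two partners; C5-C2 is 2.12 Å long (bond order 0.37), N6-C8 is 2.41 Å long (0.21). As for the place of the saddle point, the transition state lies at 27% of the stretch of the path in which the bonds change. The height of the climb comes out as a 12.2 kcal/mol barrier in electronic energy above the complex of the two partners at B3LYP-D3(BJ)/def2-SVP in the gas phase. A single-point energy on the same geometry gives a 14.9 kcal/mol barrier in electronic energy above the complex of the two partners at ωB97M-V/def2-TZVP//B3LYP-D3(BJ)/def2-SVP in the gas phase.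

Next thing to watch is the product side of the top. The same two distances are what matter there, together with the energy, and the nitrogen end is the one I want to check against the carbon end. At the computed point I picked, 76% into the stretch of the path in which the bonds change, the electronic energy at B3LYP-D3(BJ)/def2-SVP in the gas phase stands at 33.2 kcal/mol below the complex of the two partners; C5-C2 is 1.53 Å long (bond order 0.99), N6-C8 is 1.62 Å long (0.87).

That leaves the question of sequence between the two ring-closing bonds, which the whole path has to settle and which I note down as the computed result: along the path C5-C2 changes before N6-C8.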